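Notes to self: one saddle point, several numbers called the barrier.

Structures first. In the azide `O=S(=O)(c1ccccc1)[N:6]=[N+:5]=[N-:4]` the phenylsulfonyl group sits on N6, and N4 at the other end of the chain carries no substituent. In `N#C/[CH:9]=[CH:7]/C#N` C7 and C9 each bear one hydrogen and one cyano group. The whole step as drawn is `O=S(=O)(c1ccccc1)[N:6]=[N+:5]=[N-:4].N#C/[CH:9]=[CH:7]/C#N>>N#C[C@@H:9]1[N:6](S(=O)(=O)c2ccccc2)[N:5]=[N:4][C@H:7]1C#N`. N6-C9 and N4-C7 are the new bonds, C9-C7 drops to a single bond, and so does N6-N5. The product ring holds five atoms: N4, N5, N6, C7 and C9.

As drawn, from left to right, this step is a 1,3-dipolar cycloaddition of an azide to an alkene.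

The forecaster reasoned that the phenylsulfonyl group would make this azide a good electrophile but a poor nucleophile. It judged the alkene electron-poor too, and it thought the two partners mismatched. The barrier should then sit above that of an ordinary aryl azide with a simple alkene. The forecaster reasoned that the step would trade one carbon-carbon pi bond and one nitrogen-nitrogen pi bond for two new sigma bonds. It expected lost conjugation between the alkene and its cyano groups to take some of that back. The forecaster concluded that the step would be clearly exothermic.

Now the height. For everything below, the level is ωB97M-V/def2-TZVP//B3LYP-D3(BJ)/def2-SVP in the gas phase and the energies are given in electronic energy, unless something else is named; a barrier is counted from the separated molecules. The calculation gives a 20.9 kcal/mol barrier in electronic energy above the separated molecules at ωB97M-V/def2-TZVP//B3LYP-D3(BJ)/def2-SVP in the gas phase. As to the barrier, the blind forecast of 23.0 kcal/mol for the barrier in electronic energy above the separated molecules at ωB97M-V/def2-TZVP//B3LYP-D3(BJ)/def2-SVP in the gas phase came out 2.1 kcal/mol too high.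

Zero-point energy is the vibrational energy that a molecule keeps even in its lowest state. Including it brings a 21.9 kcal/mol barrier in electronic energy with zero-point energy above the separated molecules at ωB97M-V/def2-TZVP//B3LYP-D3(BJ)/def2-SVP in the gas phase. Next along the ladder comes a 21.4 kcal/mol barrier in enthalpy above the separated molecules at ωB97M-V/def2-TZVP//B3LYP-D3(BJ)/def2-SVP in the gas phase. The free-energy rung starts with a 35.0 kcal/mol barrier in free energy (harmonic, 1 atm) above the separated molecules at ωB97M-V/def2-TZVP//B3LYP-D3(BJ)/def2-SVP in the gas phase. Treating the low modes differently gives a 35.7 kcal/mol barrier in free energy (low modes after Grimme, 1 atm) above the separated molecules at ωB97M-V/def2-TZVP//B3LYP-D3(BJ)/def2-SVP in the gas phase. Changing the standard state instead gives a 33.1 kcal/mol barrier in free energy (harmonic, 1 M) above the separated molecules at ωB97M-V/def2-TZVP//B3LYP-D3(BJ)/def2-SVP in the gas phase. With both changes, the figure is a 33.8 kcal/mol barrier in free energy (low modes after Grimme, 1 M) above the separated molecules at ωB97M-V/def2-TZVP//B3LYP-D3(BJ)/def2-SVP in the gas phase.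

Now hold the structures and vary the method. Keeping the structures of the saddle point and of the minima on both sides as B3LYP-D3(BJ)/def2-SVP gave them, the barrier in electronic energy above the separated molecules in the gas phase is 14.4 kcal/mol at B3LYP-D3(BJ)/def2-SVP, 13.8 kcal/mol at B3LYP-D3(BJ)/6-31G(d), 23.7 kcal/mol at M06-2X/def2-TZVP, 18.0 kcal/mol at PBE0-D3(BJ)/def2-TZVP and 20.9 kcal/mol at ωB97M-V/def2-TZVP. Against the geometry's own level, in electronic energy in the gas phase, the change from B3LYP-D3(BJ)/def2-SVP to M06-2X/def2-TZVP//B3LYP-D3(BJ)/def2-SVP raises the barrier, counted from the separated molecules, by 9.3 kcal/mol. Likewise, in electronic energy in the gas phase, the change from B3LYP-D3(BJ)/def2-SVP to PBE0-D3(BJ)/def2-TZVP//B3LYP-D3(BJ)/def2-SVP raises the barrier, counted from the separated molecules, by 3.6 kcal/mol. On the basis-set side, in electronic energy in the gas phase, the change from B3LYP-D3(BJ)/def2-SVP to B3LYP-D3(BJ)/6-31G(d)//B3LYP-D3(BJ)/def2-SVP moves the barrier, counted from the separated molecules, by 0.6 kcal/mol, which counts as about the same.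

Continuum solvent comes last. Going from the gas phase to a conductor-like polarizable continuum model of acetonitrile at B3LYP-D3(BJ)/def2-SVP, in electronic energy, raises the barrier, counted from the separated molecules, by 2.5 kcal/mol, while going from the gas phase to the SMD (solvation model based on density) continuum model of acetonitrile at B3LYP-D3(BJ)/def2-SVP, in electronic energy, moves the barrier, counted from the separated molecules, by 1.0 kcal/mol, which counts as about the same. Going from the gas phase to a conductor-like polarizable continuum model of toluene at B3LYP-D3(BJ)/def2-SVP, in electronic energy, raises the barrier, counted from the separated molecules, by 1.3 kcal/mol, while going from the gas phase to the SMD (solvation model based on density) continuum model of toluene at B3LYP-D3(BJ)/def2-SVP, in electronic energy, moves the barrier, counted from the separated molecules, by 0.5 kcal/mol, which counts as about the same.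

Where does the step lead? The path ends at a reaction energy of -11.5 kcal/mol in electronic energy between the minima at the two ends of the path at ωB97M-V/def2-TZVP//B3LYP-D3(BJ)/def2-SVP in the gas phase. The geometry's own level has a reaction energy of -4.9 kcal/mol in electronic energy between the minima at the two ends of the path at B3LYP-D3(BJ)/def2-SVP in the gas phase. The calculation also has a reaction energy of -18.5 kcal/mol in electronic energy between the separate, relaxed molecules of the two sides at ωB97M-V/def2-TZVP//B3LYP-D3(BJ)/def2-SVP in the gas phase. The blind forecast of -30.0 kcal/mol for the reaction energy in electronic energy between the separate, relaxed molecules of the two sides at ωB97M-V/def2-TZVP//B3LYP-D3(BJ)/def2-SVP in the gas phase came out 11.5 kcal/mol too low.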